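`CS/[CH:3]=[CH:9]/[CH:8]=[CH2:7].C[N:2]=[O:1]`

Six atoms make up the ring in which the bonds change: C3, C9, C8 and C7 from one molecule, N2 and O1 from the other. The four carbons belong to the open-chain diene `CS/[CH:3]=[CH:9]/[CH:8]=[CH2:7]`, a chain with two carbon-carbon double bonds. C3 and C7 are its two ends. C3 carries one hydrogen and a methylthio group, attached through sulfur. C7 is a methylene end. The inner carbons, C9 and C8, each carry one hydrogen. The second molecule is nitrosomethane, `C[N:2]=[O:1]`, in which N2 carries a methyl group and is double-bonded to O1, and O1 is bonded to nothing else. Neither molecule carries a formal charge.

Two new bonds close the ring: C3-N2 forms at the carbon that carries the methylthio group, and C7-O1 forms at the methylene end. Inside the ring, C3-C9 drops to a single bond, C8-C7 drops to a single bond, N2-O1 drops to a single bond, and C9-C8 rises to a double bond. As drawn, no bond breaks outright, and every bond that changes belongs to the ring.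

The product is `CS[C@H:3]1[CH:9]=[CH:8][CH2:7][O:1][N:2]1C`, a neutral six-membered ring of four carbons, one nitrogen and one oxygen, with the nitrogen and the oxygen as neighbours. The methylthio group stays on C3, which is now a ring carbon bonded to nitrogen, sulfur, C9 and one hydrogen, and which is drawn with a defined configuration. The methyl group stays on N2, which now has three single bonds, to that methyl group, to C3 and to O1. The two groups therefore stand on neighbouring ring atoms. C7 remains a methylene group, now between O1 and C8.

As drawn, this reaction is a hetero-Diels-Alder reaction of a diene with a heterodienophile; a card of that class is counted over 54 such reactions that we have computed ourselves, each with a path that joins its two ends; all of them are computed here along the path that takes the exo approach, form pairings other than those of a cyclopentadiene, a furan, butadiene or a 1-substituted open-chain diene with an aliphatic aldehyde, and have 7 to 10 non-hydrogen atoms in all. Energies are electronic energies at ωB97M-V/def2-TZVP//B3LYP-D3(BJ)/def2-SVP in the gas phase; a barrier counts from the separated molecules. The card's median barrier is 22.3 kcal/mol, and eight of ten of its barriers lie between 19.9 kcal/mol and 29.4 kcal/mol. How far such an estimate carries, the members show: left out in turn and given the median of the others, they are missed by 2.8 kcal/mol on the mean; for 52% of them the estimate lies within two kcal/mol. This reaction's own estimate, made without it, is 22.3 kcal/mol. The calculation gives a barrier of 20.4 kcal/mol. Among the card's barriers this one lies inside the span that holds eight of ten. The estimate came out 1.9 kcal/mol too high, a miss smaller than the card's mean error of 2.8 kcal/mol. At the saddle point, for C3-N2 the card's middle eight tenths run from 1.74 Å to 2.08 Å, the card's estimate is 1.95 Å, the calculated length 2.02 Å; for C7-O1 the card's middle eight tenths run from 2.00 Å to 2.30 Å, the card's estimate is 2.19 Å, the calculated length 2.08 Å. The saddle point is central, judged by how far the bond changes have come.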